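`C1CC[CH:8]=[N+:3]([O-:4])C1.C1COC([C:6]#[CH:9])O1`

Look at what sits on the reacting atoms before thinking about any energy. One partner never changes: the nitrone `[O-:4][N+:3]1=[CH:8]CCCC1`, a six-membered ring holding one nitrogen. Its working end is C8, which carries one hydrogen and a double bond to N3, and N3 carries O4, drawn with the negative charge against the positive charge on nitrogen. The other partner is always a terminal alkyne. C9 carries just a hydrogen, and C6 carries the group that changes from member to member.

With the 1,3-dioxolan-2-yl group on C6, the reaction as drawn is `C1CC[CH:8]=[N+:3]([O-:4])C1.C1COC([C:6]#[CH:9])O1>>C1CC[C@@H:8]2[N:3](C1)[O:4][C:6](C1OCCO1)=[CH:9]2`. The chemistry is the same in all four members. Two bonds form, C8-C9 and O4-C6, and the reacting atoms make a ring of five atoms at the transition state. C8-N3 drops to a single bond, and the triple bond of the alkyne ends as a double bond between C9 and C6. In the drawn product, C8 is a saturated carbon and O4 is bonded to both N3 and C6. The product has two rings sharing a bond, and C6 still holds the varied group.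

The four alkynes fall into two pairs. One pair hangs an unsaturated ring on C6. The 4-pyridyl member, `[CH:9]#[C:6]c1ccncc1`, has a pyridine ring joined through the carbon opposite its nitrogen. The 2-furyl member, `[CH:9]#[C:6]c1ccco1`, has a furan ring joined through the carbon next to its oxygen. The other pair puts a saturated carbon on C6. In the 1,3-dioxolan-2-yl member that carbon bears two oxygens, both within the ring of the acetal, as the reaction above shows. In the (methoxycarbonyl)methyl member, `C#CCC(=O)OC`, that carbon is a methylene, and the ester group sits on it.

The forecaster reasoned that the group on C6 alone would set the order of the barriers. It reasoned that a group conjugated with the triple bond would do the most to help the alkyne accept the electron pair of the nitrone. The forecaster expected that the 4-pyridyl member would have the lowest barrier, since its electron-poor ring should pull density out of the triple bond. The 2-furyl member should come second, since an electron-rich ring was thought to activate the alkyne more weakly. The forecaster argued that the two saturated groups could not conjugate at all. It reasoned that the two oxygens of the 1,3-dioxolan-2-yl group would pull on the alkyne through the bonds. It also reasoned that the ester, one methylene further off, would pull more weakly still. The forecaster expected that the (methoxycarbonyl)methyl member would have the highest barrier of the four, with the 1,3-dioxolan-2-yl member next below it.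

For the numbers that come next, the level is ωB97M-V/def2-TZVP//B3LYP-D3(BJ)/def2-SVP in the gas phase, the energies are given in electronic energy and a barrier is counted from the complex of the two partners, unless something else is named. On the order of the four barriers: the blind forecast that the barriers would rise in the order the 4-pyridyl member, the 2-furyl member, the 1,3-dioxolan-2-yl member and the (methoxycarbonyl)methyl member holds as far as the calculation tells them apart: in rising order of the barrier in electronic energy above the complex of the two partners at ωB97M-V/def2-TZVP//B3LYP-D3(BJ)/def2-SVP in the gas phase: the 4-pyridyl member, 14.9 kcal/mol, and the 2-furyl member, 15.7 kcal/mol, and the 1,3-dioxolan-2-yl member, 15.8 kcal/mol, about the same; the (methoxycarbonyl)methyl member, 21.0 kcal/mol. Put in one figure, the series covers a range of 6.1 kcal/mol between the lowest and the highest value of the barrier in electronic energy above the complex of the two partners at ωB97M-V/def2-TZVP//B3LYP-D3(BJ)/def2-SVP in the gas phase in the series. The geometry method on its own comes to a range of 6.4 kcal/mol between the lowest and the highest value of the barrier in electronic energy above the complex of the two partners at B3LYP-D3(BJ)/def2-SVP in the gas phase in the series.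

What else changes from member to member? Reaction energy is the obvious thing to check on a ring closure like this one. In rising order of the reaction energy in electronic energy between the minima at the two ends of the path at ωB97M-V/def2-TZVP//B3LYP-D3(BJ)/def2-SVP in the gas phase: the 4-pyridyl member, -45.3 kcal/mol, and the 1,3-dioxolan-2-yl member, -44.8 kcal/mol, and the 2-furyl member, -44.6 kcal/mol, about the same; the (methoxycarbonyl)methyl member, -39.3 kcal/mol.

Now go to the transition state and measure the new bonds. Take the carbon-carbon bond at the end of the alkyne that carries the hydrogen. In rising order of the length of C8-C9 at the transition state: the 2-furyl member, 2.14 Å, and the (methoxycarbonyl)methyl member, 2.15 Å, and the 4-pyridyl member, 2.15 Å, about the same; the 1,3-dioxolan-2-yl member, 2.21 Å. Then the oxygen end, where the varied group sits. In rising order of the length of O4-C6 at the transition state: the (methoxycarbonyl)methyl member, 2.08 Å; the 1,3-dioxolan-2-yl member, 2.12 Å; the 4-pyridyl member, 2.22 Å; the 2-furyl member, 2.28 Å.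

Lengths are one yardstick, and bond orders are another: bond orders are Wiberg bond orders in the IAO basis, at B3LYP-D3(BJ)/def2-SVP. The transition state is early in all four members. How far have the new bonds come in each pair? On average the two forming bonds stand at 30% of their change in bond order at the transition state of the 4-pyridyl member, and on average the two forming bonds stand at 29% of their change in bond order at the transition state of the 2-furyl member. For the pair with the saturated carbon on the alkyne, on average the two forming bonds stand at 30% of their change in bond order at the transition state of the 1,3-dioxolan-2-yl member, and on average the two forming bonds stand at 34% of their change in bond order at the transition state of the (methoxycarbonyl)methyl member.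

One last question is how evenly the two new bonds share the work. The pair with the unsaturated rings shows a synchronicity of 0.82 at the transition state of the 4-pyridyl member and a synchronicity of 0.77 at the transition state of the 2-furyl member. The pair with the saturated carbon shows a synchronicity of 0.93 at the transition state of the 1,3-dioxolan-2-yl member and a synchronicity of 0.91 at the transition state of the (methoxycarbonyl)methyl member.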